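Look first at what the forecaster had on the desk. It saw two structures, the list of bonds that change, the level of theory and the medium, and it saw no number from the calculation. Partner A is `[OH:4][CH:6]1C[CH2:3]1`, which bears C3, O4, C6 and H4, and partner B is `N=[C:2]=[NH:5]`, which bears C2 and N5.

What can you read off these drawings? Partner A is a three-membered carbon ring with a hydroxyl group on C6, and partner B has C2 between two nitrogens. Two bonds form, C3-C2 and N5-H4. Two bonds break, C3-C6 and O4-H4. C6-O4 rises to a double bond and C2-N5 drops to a single bond. Walk through C3, C2, N5, H4, O4 and C6 and you go round a ring of six atoms.

So what did the forecaster make of this? The forecaster reasoned that C2 would be only a modest electrophile. The forecaster argued that C3-C6 would have to stretch before it could donate. Both costs should appear in the barrier, even with a reaction expected to run strongly downhill. The forecaster thought that the basic nitrogen N5 would already have drawn H4 some way from O4. It reasoned that C3-C2 would still be long, with the carbon bond forming at a distance. The forecaster pictured a transition state that would be central, with the carbon bond unfinished, the hydrogen in transit and the ring partly open.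

Now to the calculation. How high is the climb? What follows is electronic energy at M06-2X/def2-TZVP on geometries from B3LYP-D3(BJ)/def2-SVP in the gas phase wherever nothing else is named, with each barrier counted from the complex of the two partners. The climb to the saddle point comes out as a 52.2 kcal/mol barrier in electronic energy above the complex of the two partners at M06-2X/def2-TZVP//B3LYP-D3(BJ)/def2-SVP in the gas phase. The blind forecast of 31.0 kcal/mol for the barrier in electronic energy above the complex of the two partners at M06-2X/def2-TZVP//B3LYP-D3(BJ)/def2-SVP in the gas phase lies 21.2 kcal/mol under the calculated value. Across the whole path you then have a -35.7 kcal/mol reaction energy in electronic energy between the minima at the two ends of the path at M06-2X/def2-TZVP//B3LYP-D3(BJ)/def2-SVP in the gas phase.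

What does the saddle point itself look like? It carries a single imaginary frequency of 572i cm-1, and the path runs in one stage. Take the new carbon bond. The product has C3-C2 measuring 1.52 Å at the product end of the path, and the saddle point has C3-C2 measuring 2.25 Å at the transition state. The forecast of 2.25 Å for C3-C2 is exactly the calculated value and counts as a hit. Next, the bond to the moving hydrogen: it starts with O4-H4 measuring 0.97 Å at the reactant end of the path and stands with O4-H4 measuring 1.03 Å at the transition state. The forecast of 1.15 Å for O4-H4 is 0.12 Å longer than the calculated value. And the ring bond? It begins with C3-C6 measuring 1.51 Å at the reactant end of the path and opens to C3-C6 measuring 2.05 Å at the transition state.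

Next you need a measure of progress. The charges are IAO charges and the bond orders are of Wiberg's kind, in the IAO basis, at B3LYP-D3(BJ)/def2-SVP. The saddle point shows a C6-O4 bond order of 1.27 at the transition state and a C2-N5 bond order of 1.66. How far have the four forming and breaking bonds come? C3-C6 stands at 52% of its change in bond order, and C3-C2 stands at 30% of its change in bond order. For the two bonds to hydrogen, O4-H4 stands at 18% of its change in bond order, and N5-H4 stands at 16% of its change in bond order. Along the path C3-C6 changes before O4-H4, and along the path O4-H4 and N5-H4 change together. On average the four forming and breaking bonds stand at 29% of their change in bond order at the transition state. On the position of the saddle point along the path, the blind forecast that the transition state would be central does not hold: the transition state is early.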